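`CC(=O)[N-:2]/[N+:4](C)=[N:8]/C(F)(F)F.C[CH:9]=[CH2:6]>>CC(=O)[N:2]1[N:4](C)[N:8](C(F)(F)F)[C@@H:9](C)[CH2:6]1`

`CC/[N:8]=[N+:4](\C)[N-:2]C(C)=O.C[CH:9]=[CH2:6]>>CC[N:8]1[N:4](C)[N:2](C(C)=O)[CH2:6][C@@H:9]1C`

As drawn, from left to right, either reaction is a 1,3-dipolar cycloaddition of an azimine to an alkene.

The trifluoromethyl member and the ethyl member differ in one group: N8 carries a trifluoromethyl group in the one and an ethyl group in the other, and every other atom of the two drawings is the same. Each azimine is an open chain of three nitrogen atoms. N2, with the formal negative charge, bears an acetyl group; the middle atom N4, with the formal positive charge, bears a methyl group and is doubly bonded to N8. The partner in both reactions is propene, whose C9 carries the methyl group and whose C6 is the methylene end. Two bonds form in each reaction: N8-C9 and N2-C6. N8-N4 drops to a single bond, C9-C6 drops to a single bond, and no bond breaks. The changed group sits directly on a reacting atom, N8, which takes on the new bond to C9. Each product is a neutral, saturated five-membered ring of N2, N4, N8, C9 and C6, a triazolidine, with the acetyl group on N2, a methyl group on N4, the varied group on N8 and a methyl group on C9.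

The barriers are told at B3LYP-D3(BJ)/def2-SVP, in the gas phase, all of them; two barriers that lie 1.0 kcal/mol or less apart count as too close to call; the two barriers have one kind of zero: the separated molecules; no structure is optimised anew for the other kind of energy: geometries and harmonic frequencies are those of B3LYP-D3(BJ)/def2-SVP; zero-point-corrected means that the zero-point energy of the harmonic vibrations is added to the electronic energy. The members are compared by their endo transition states, and the exo ones are left out.

The barriers in electronic energy are 5.6 kcal/mol for the trifluoromethyl member and 7.8 kcal/mol for the ethyl member; the trifluoromethyl member's is the lower by 2.2 kcal/mol.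

The trifluoromethyl member comes to a barrier of 7.3 kcal/mol in the zero-point-corrected energy, the ethyl member to one of 9.9 kcal/mol; between the two lies a gap of 2.6 kcal/mol, the trifluoromethyl member being the lower.

The trifluoromethyl member's barrier moves by +1.7 kcal/mol from electronic energy to the zero-point-corrected energy, the ethyl member's by +2.1 kcal/mol; taken as the ethyl member's barrier less the trifluoromethyl member's, the gap is +2.2 kcal/mol in electronic energy and +2.6 kcal/mol in the zero-point-corrected energy, a move of 0.4 kcal/mol.

Taking the counted pairs of the class together, 189 pairs of 162 reactions, the same change of the kind of energy moves a barrier by 1.7 kcal/mol in the median and a pair's gap by 0.2 kcal/mol, sizes without sign; eight of ten gaps move by 0.4 kcal/mol or less; of the 117 pairs whose gap is called in electronic energy, the order is kept in the zero-point-corrected energy by 112, turned round by none and too close to call for 5; this pair is among those counted.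

With a further pair of the class in view, the estimate of the gap in the zero-point-corrected energy is the gap in electronic energy, to within 0.4 kcal/mol in eight cases of ten; against a gap's 0.2 kcal/mol, a barrier's own median move is 1.7 kcal/mol: twice as much or more; these numbers leave aside how near the harmonic treatment comes to the truth.

With 0.4 kcal/mol, the move of this pair's gap lies within the 0.4 kcal/mol that eight of ten keep; the trifluoromethyl member has the lower barrier in electronic energy and in the zero-point-corrected energy alike: the order holds.

How often such an estimate holds was counted on some computed cases of the class; for further cases it may hold less often.

The electronic barriers are better taken from ωB97M-V/def2-TZVP, which on the same geometries gives 13.6 kcal/mol for the trifluoromethyl member and 15.4 kcal/mol for the ethyl member.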